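Let us begin with what we can read off the board, `O=[C:7]([OH:3])[CH2:5][C:6](=[O:1])C(F)(F)F`. On C7 we have the acid group: a carbonyl oxygen, plus O3 carrying H3. C5 is a methylene joining C7 to C6, and nothing sits on it except its two hydrogens. C6 bears the ketone oxygen O1 and the trifluoromethyl group. Between O3 and O1 the chain runs through C7, C5 and C6.

The products we draw are `O=[C:7]=[O:3]` and the enol `[CH2:5]=[C:6]([OH:1])C(F)(F)F`. The drawing tells us that C5-C7 breaks, O3-H3 breaks and O1-H3 forms, so H3 moves from O3 to O1. C6-C5 rises to a double bond, C7-O3 rises to a double bond, and O1-C6 drops to a single bond. C7 leaves as carbon dioxide, and C5, C6 and O1 end up in the enol.

Here is what one would expect from the structures alone. One would expect H3 to bridge the two oxygens in one cyclic transition state. The forecaster expected no intermediate to stop at, and it concluded that the path would run in one stage. The forecaster argued that the stretching of C5-C7 and the loosening of O3-H3 should overlap strongly. The forecaster reasoned that the trifluoromethyl group on C6 should make O1 a poorer acceptor for the hydrogen. The proton transfer should then be reluctant to run ahead. The same group should stabilize negative charge building on C5 as C5-C7 stretches. The forecaster concluded that C5-C7 would change before O3-H3. H3 was thought to stay closer to O3 than to O1 at the transition state. The forecaster pictured the hydrogen completing its jump only as the carbon dioxide fragment departs. The transition state should be central, with the enol not yet formed. The forecaster reasoned that the trifluoromethyl group should also ease the step by stabilizing the developing enol fragment.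

Now we turn to the calculation and settle our conventions on the board. Energies are given in electronic energy at B3LYP-D3(BJ)/ma-def2-SVP (with p functions on hydrogen) in a conductor-like polarizable continuum model of water, unless something else is named, and a barrier is counted from the minimum at the reactant end of the path; the geometries were optimised in that medium too. The bond orders are of Wiberg's kind, in the IAO basis.

Where does the transition state lie? The transition state comes at 42% of the stretch of the path in which the bonds change. The blind forecast that the transition state would be central does not hold: judged by how far the bond changes have come, the transition state is late.

How high is that saddle point? The climb comes out as a 27.3 kcal/mol barrier in electronic energy above the minimum at the reactant end of the path at B3LYP-D3(BJ)/ma-def2-SVP (with p functions on hydrogen) in a conductor-like polarizable continuum model of water. Beside it we write a 30.5 kcal/mol barrier in electronic energy above the minimum at the reactant end of the path at ωB97M-V/def2-TZVP//B3LYP-D3(BJ)/ma-def2-SVP (with p functions on hydrogen) in a conductor-like polarizable continuum model of water. On the height of the step, the blind forecast of 25.0 kcal/mol for the barrier in electronic energy above the minimum at the reactant end of the path at B3LYP-D3(BJ)/ma-def2-SVP (with p functions on hydrogen) in a conductor-like polarizable continuum model of water came out 2.3 kcal/mol too low.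

What about the bonds at the saddle point itself? O1-H3 is further along than C5-C7 at the transition state. At the transition state, O1-H3 and O3-H3 are about equally far along.

Let us put a finger on C7 and on H3 and walk forward along the path. We keep three distances on the board, O1-H3, C5-C7 and O3-H3, and we write the bond order beside each. In the calculation, at 50% of the stretch of the path in which the bonds change the electronic energy at B3LYP-D3(BJ)/ma-def2-SVP (with p functions on hydrogen) in a conductor-like polarizable continuum model of water is 26.8 kcal/mol above the minimum at the reactant end of the path, with O1-H3 at 1.00 Å (bond order 0.71), C5-C7 at 1.90 Å (0.44), O3-H3 at 1.72 Å (0.12).

Next we walk on toward the product end of the path, where the carbon dioxide unit and the enol are to part. The same three bonds stay on the board. On the computed path, at 96% of that stretch the energy is 12.6 kcal/mol, with O1-H3 at 0.97 Å (bond order 0.79), C5-C7 at 2.40 Å (0.06), O3-H3 at 1.92 Å (0.05).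

Which bond changes when? O1-H3 is half changed at 21% of the stretch of the path in which the bonds change, O3-H3 is half changed at 21% of that stretch, and C5-C7 is half changed at 47% of that stretch. H3 is thus past halfway before the transition state, so the guess that it would stay closer to O3 than to O1 there does not hold. Along the path C5-C7 lags behind O1-H3. Turning to the two breaking bonds, the blind forecast that C5-C7 would change before O3-H3 along the path does not hold: along the path C5-C7 lags behind O3-H3. For the profile as a whole, the forecast that the path would run in one stage holds: the path runs in one stage.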